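`CC(C)(C)[C:4](=[CH2:1])[CH2:5][O:9][S@@:7](C)=O`

Five atoms make up the ring in which the bonds change at the saddle point of this step: C1, C4, C5, O9 and S7. The step as drawn is `CC(C)(C)[C:4](=[CH2:1])[CH2:5][O:9][S@@:7](C)=O>>CC(C)(C)[C:4]([CH2:1][S@:7](C)(=O)=[O:9])=[CH2:5]`. Reading the left side, C1 is a methylene end joined by a double bond to C4, and C4 also carries the tert-butyl group. C5 is the methylene group between C4 and O9, and O9 is bonded to S7, which bears a methyl group and a second oxygen. On the right side, S7 is bonded to C1 and carries both oxygens, and C5 is now the methylene end. C1-S7 forms and C5-O9 breaks. In the same step, C4-C5 rises to a double bond, C1-C4 drops to a single bond and O9-S7 gains double-bond character. As drawn, from left to right, this step is a [2,3] rearrangement of an allyl sulfinate to an allyl sulfone.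

Anyone planning around this step has two questions. How high is the barrier, and what is the energy difference between the two sides? A third comes with them: how far do those numbers differ from one level of theory to the next?

The saddle point and the minima on both sides were optimised at B3LYP-D3(BJ)/def2-SVP in gas phase, and M06-2X/6-311+G(d,p) and M06-2X/6-31G(d) are single points on those structures. Barriers are counted from the reactant at its lowest located minimum; unless something else is named they are given in electronic energy, in the gas phase, at B3LYP-D3(BJ)/def2-SVP.

Start with the level that found the structures. The climb comes out as a barrier of 35.3 kcal/mol in electronic energy above the reactant at its lowest located minimum at B3LYP-D3(BJ)/def2-SVP in the gas phase. Across the whole step, the calculation gives a 2.7 kcal/mol reaction energy in electronic energy between the separate, relaxed molecules of the two sides at B3LYP-D3(BJ)/def2-SVP in the gas phase.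

Next comes M06-2X/6-311+G(d,p). For the saddle point, this single point gives a barrier of 41.3 kcal/mol in electronic energy above the reactant at its lowest located minimum at M06-2X/6-311+G(d,p)//B3LYP-D3(BJ)/def2-SVP in the gas phase. For the two sides, the result is a 1.3 kcal/mol reaction energy in electronic energy between the separate, relaxed molecules of the two sides at M06-2X/6-311+G(d,p)//B3LYP-D3(BJ)/def2-SVP in the gas phase. In electronic energy in the gas phase, the change from B3LYP-D3(BJ)/def2-SVP to M06-2X/6-311+G(d,p)//B3LYP-D3(BJ)/def2-SVP raises the barrier, counted from the reactant at its lowest located minimum, by 6.0 kcal/mol.

Then the other single point, M06-2X/6-31G(d). Here the saddle point stands at a barrier of 42.3 kcal/mol in electronic energy above the reactant at its lowest located minimum at M06-2X/6-31G(d)//B3LYP-D3(BJ)/def2-SVP in the gas phase. The two sides come out with a 0.4 kcal/mol reaction energy in electronic energy between the separate, relaxed molecules of the two sides at M06-2X/6-31G(d)//B3LYP-D3(BJ)/def2-SVP in the gas phase. In electronic energy in the gas phase, the change from B3LYP-D3(BJ)/def2-SVP to M06-2X/6-31G(d)//B3LYP-D3(BJ)/def2-SVP raises the barrier, counted from the reactant at its lowest located minimum, by 7.0 kcal/mol. Outside that comparison, ωB97M-V/def2-TZVP, which benchmarks usually find more accurate, gives this step a barrier of 36.0 kcal/mol and a reaction energy of -10.9 kcal/mol on the same geometries. In electronic energy the step is therefore downhill, not uphill.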